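The bonds to be made and broken between the labelled atoms are read from `CC(=O)[C:6]1=[CH:4][C@H:7]2[O:9][C:5](=O)[C@:11]1(C(F)(F)F)[CH:10]=[CH:3]2>>O=[C:5]=[O:9].CC(=O)[c:6]1[c:11](C(F)(F)F)[cH:10][cH:3][cH:7][cH:4]1`. As drawn, from left to right, this step is a retro-Diels-Alder loss of carbon dioxide from the bicyclic adduct of a 2-pyrone and an alkyne. The reactant is a single bicyclic molecule with two bridgehead carbons, C7 and C11, joined by three two-atom bridges. One bridge is the pair C4 and C6, drawn with a double bond between them. The second is the pair C3 and C10, also drawn with a double bond. The third is a lactone unit: O9 is bonded to C7, C5 is bonded to C11, and C5 carries a carbonyl oxygen outside the ring. Any two of the bridges make a six-membered ring, so three six-membered rings are drawn. C7 bears one hydrogen, and so do C3, C4 and C10. C11 bears the trifluoromethyl group and no hydrogen. C6 bears the acetyl group and no hydrogen. The two substituents therefore stand on neighbouring carbons. Two bonds break, C11-C5 and C7-O9, and no bond forms between atoms that are unbonded in the reactant. These two breaks detach the lactone unit from both bridgeheads, and C5 and O9 depart as one molecule. O9-C5 rises to a double bond, and C5, with its carbonyl oxygen, is the carbon of carbon dioxide. The remaining six carbons, C7, C4, C6, C11, C10 and C3, are now a benzene ring. Its six ring bonds are the drawn double bonds C10-C3 and C6-C4 and the drawn single bonds C11-C10, C11-C6, C3-C7 and C7-C4. In this ring the trifluoromethyl and acetyl groups are adjacent substituents. Counted from the reactant at its lowest located minimum; in this class one molecule passes through the saddle point; all at B3LYP-D3(BJ)/def2-SVP, geometries and harmonic frequencies too, as an ideal gas at 298.15 K and 1 atm. A Gibbs free energy of activation adds to the electronic barrier the changes in zero-point energy, thermal enthalpy and, times minus the temperature, entropy. In electronic energy 15.3 kcal/mol, in free energy 12.6 kcal/mol: this reaction's correction comes to -2.7 kcal/mol. One molecule keeps its translation and nearly all its rotation: the entropy term alone comes to -1.0 kcal/mol. Over 163 counted reactions of the class: a median of -1.9 kcal/mol, -2.2 kcal/mol to -1.5 kcal/mol for four in five; here it lies under that range. For a further reaction of the class: its electronic barrier less 1.9 kcal/mol, margin 0.4 kcal/mol: enough in at least four of five counted reactions. For this reaction the median correction gives 13.4 kcal/mol, the computed barrier 12.6 kcal/mol: a gap of 0.8 kcal/mol, outside the margin.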